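I start with what the forecaster could see. It had the two drawn molecules, the ring they make, and the list of bonds that change. It had no energy, no length, no bond order. I keep that line in mind and go on.

I name the players. By the drawn structures, partner A is `C/[CH:4]=[CH:8]/[CH:9]=[CH:5]/C`, which bears C4, C5, C8 and C9, and partner B is `C=C[CH:2]=[O:7]`, which bears C2 and O7. The whole step is `C/[CH:4]=[CH:8]/[CH:9]=[CH:5]/C.C=C[CH:2]=[O:7]>>C=C[C@H:2]1[C@H:4](C)[CH:8]=[CH:9][C@H:5](C)[O:7]1`. I read the bonds off it. C4-C2 forms. C5-O7 forms. C8-C9 rises to a double bond. C4-C8 drops to a single bond, C9-C5 drops to a single bond, and C2-O7 drops to a single bond. The product `C=C[C@@H:2]1[O:7][C@@H:5](C)[CH:9]=[CH:8][C@H:4]1C` holds a ring of six atoms, one of them oxygen. The vinyl group stays on C2. The methyl groups stay on C4 and C5. The approach treated is the exo one.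

Now the forecast, item by item. The forecaster reasoned that a carbonyl group would add to a diene reluctantly when no acid pulls on the oxygen. It thought the vinyl group on C2 would help somewhat by making that carbon more electrophilic, a premise that is probably mistaken, since a conjugated vinyl group usually makes a carbonyl carbon less electrophilic. The methyl groups at both diene ends were expected to work against the addition. The forecaster assumed that the diene would also have to pay for turning into its s-cis shape. From these weights the forecaster guessed its barrier.

Then the lengths. The forecaster reasoned that C2 would be the electrophilic end and C4 a nucleophilic one. It therefore expected the carbon-carbon contact to be the tighter of the two at the saddle point. The oxygen was expected to remain largely a carbonyl oxygen there, so the carbon-oxygen contact should be the longer one.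

Then the position. The forecaster argued that a high barrier joined to a reasonably exothermic ring closure should put the saddle point near the middle of the path.

That is all of the forecast. I turn to the calculation and begin with geometry. The optimised saddle point is a ring of six reacting atoms, and it has C4-C2 measuring 2.14 Å at the transition state. On that carbon-carbon distance, the forecast of 2.02 Å for C4-C2 is 0.12 Å shorter than the calculated value and counts as a hit. I commit and move to the other new bond. The same structure shows C5-O7 measuring 1.92 Å. The forecast of 2.22 Å for C5-O7 is 0.30 Å longer than the calculated value. The guess that the carbon-carbon contact would be the tighter of the two does not hold.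

Next question: how far have the bonds come? I need a definition before I use such numbers: the bond orders are of Wiberg's kind, in the IAO basis and the charges are IAO charges, at B3LYP-D3(BJ)/def2-SVP. With that fixed, C4-C2 has covered 44% of the way to its product bond order at the transition state, and C5-O7 has covered 43% of the way to its product bond order. In the calculation, on average the two forming bonds stand at 44% of their change in bond order. As to where the saddle point lies on the path, the blind forecast that the transition state would be central holds: the saddle point is central.

The energy is what remains. I fix the convention: barriers are counted from the separated molecules; unless something else is named they are given in electronic energy with zero-point energy, in the gas phase, at ωB97M-V/def2-TZVP//B3LYP-D3(BJ)/def2-SVP. The reaction itself comes out with a reaction energy in electronic energy with zero-point energy between the separate, relaxed molecules of the two sides at ωB97M-V/def2-TZVP//B3LYP-D3(BJ)/def2-SVP in the gas phase that comes to -17.6 kcal/mol. The climb to the saddle point is a barrier in electronic energy with zero-point energy above the separated molecules at ωB97M-V/def2-TZVP//B3LYP-D3(BJ)/def2-SVP in the gas phase that comes to 27.3 kcal/mol. For this height, the blind forecast of 25.0 kcal/mol for the barrier in electronic energy with zero-point energy above the separated molecules at ωB97M-V/def2-TZVP//B3LYP-D3(BJ)/def2-SVP in the gas phase lies 2.3 kcal/mol under the calculated value.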